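The bonds to be made and broken can be read off the labelled reaction `COC(=O)[C:9]1=[CH:8][C@@H:6]2C[C@H](CC#N)[C@H:1]1[O:2][C:4]2=O>>COC(=O)[C:9]1=[CH:1][C@@H](CC#N)C[CH:6]=[CH:8]1.O=[C:4]=[O:2]`. As drawn, from left to right, this step is a retro-Diels-Alder loss of carbon dioxide from the bicyclic adduct of a 2-pyrone and an alkene. Two bonds break, C6-C4 and C1-O2, and no atom takes on a new partner. The reactant is bicyclic, with C1 and C6 as its bridgeheads, each bearing one hydrogen. Three bridges of two atoms each join these bridgeheads. One is the alkene of C8 and C9, where C9 carries the methyl ester group and C8 carries a hydrogen. The second is the lactone bridge, with O2 bonded to C1 and the carbonyl carbon C4 bonded to C6. The third is a saturated bridge: a methylene group on C6 and, on C1, a methine carbon that carries the cyanomethyl group. C4 departs with O2 and its carbonyl oxygen as carbon dioxide, and O2-C4 rises to a double bond. The six carbons of the remaining two bridges and the bridgeheads make up the ring of the other product, a cyclohexadiene. In that ring, C6-C8 rises to a double bond, C9-C1 rises to a double bond, and C8-C9 drops to a single bond. The reactant as drawn has three stereocentres: C1, C6 and the carbon bearing the cyanomethyl group. The diene has one, at that same carbon. The barriers told here are electronic energies, all at B3LYP-D3(BJ)/def2-SVP; each barrier stands above the reactant at its lowest located minimum; every structure stays as optimised in the gas phase; a solvent model changes the energy alone. In the gas phase this step's barrier is 34.1 kcal/mol; in a conductor-like polarizable continuum model of toluene it is 33.8 kcal/mol, a shift of -0.3 kcal/mol with the change of medium. Looking at all 400 counted steps of this class, the barrier shifts by a median of -0.9 kcal/mol, in eight of ten steps by -1.2 kcal/mol to -0.3 kcal/mol; this step belongs to those counted and lies at the upper edge of that span. Where a further step of this class comes in, the estimate of the barrier in the conductor-like model of toluene is the value in the gas phase less 0.9 kcal/mol; that estimate has a margin of 0.6 kcal/mol, the farthest that the span runs from its median; what the margin covers is the shift's spread among the counted steps, not a model's error; with 0.6 kcal/mol of margin on 0.9 kcal/mol, eight cases of ten share the sign of the shift, while its size runs from -1.2 kcal/mol to -0.3 kcal/mol. Worked through for this step, 34.1 kcal/mol less 0.9 kcal/mol equals 33.2 kcal/mol, and the calculation in the conductor-like model of toluene has 33.8 kcal/mol, so that 0.6 kcal/mol lies between the two, inside the margin; the barrier in the gas phase, left as it is, lies 0.3 kcal/mol from the value computed in the conductor-like model of toluene: nearer than the rule's estimate.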